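What sits on the reacting atoms, as drawn: in `c1ccc(Oc2cn[c:3]([N:6]=[N+:1]=[N-:2])[n:9]c2)cc1`, C3 carries the azide through N6, N9 is a ring nitrogen next to C3, and N2 is the terminal nitrogen of the azide. C3 has a second ring nitrogen on its other side. No substituent stands on any of these atoms. The closure, `c1ccc(Oc2cn[c:3]([N:6]=[N+:1]=[N-:2])[n:9]c2)cc1>>c1ccc(Oc2cn[c:3]3[n:6][n:1][n:2][n:9]3c2)cc1`, joins N9 to N2: N9-N2 forms and no bond breaks. The product has a five-membered ring of four nitrogens and one carbon fused to the pyrimidine.

All four members share this. What differs is one group on the ring carbon opposite C3, and one ring carbon lies between that position and N9. The group is phenoxy in the molecule above, methoxycarbonyl in `COC(=O)c1cnc(N=[N+]=[N-])nc1`, phenyl in `[N-]=[N+]=Nc1ncc(-c2ccccc2)cn1` and acetyl in `CC(=O)c1cnc(N=[N+]=[N-])nc1`. Phenoxy joins the ring through oxygen, the other three through carbon. Methoxycarbonyl and acetyl both put a carbonyl carbon on the ring, and phenyl puts a second six-membered ring there.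

The forecaster reasoned that the barrier should depend on the electron density available at N9 and in the azide. It reasoned that a group draining the ring would make the closure harder. The forecaster judged that acetyl would be the strongest acceptor of the four and would give the highest barrier. The forecaster thought that the alkoxy oxygen of the ester group would feed electron density back into its carbonyl, and that this would put the methoxycarbonyl member just below acetyl. The forecaster argued that the inductive pull of the phenoxy oxygen would be felt at N9 over its donation, leaving that member mildly deactivated. Phenyl was expected to be close to neutral and to give the easiest closure. The forecaster expected that the barriers would rise from phenyl through phenoxy and the ester group to acetyl.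

Before any energy: what follows is electronic energy at ωB97M-V/def2-TZVP on geometries from B3LYP-D3(BJ)/def2-SVP in the gas phase wherever nothing else is named, with each barrier counted from the reactant at its lowest located minimum. On the barriers, the blind forecast that the barriers would rise in the order the phenyl member, the phenoxy member, the methoxycarbonyl member and the acetyl member stays open: the calculation does not settle it: in rising order of the barrier in electronic energy above the reactant at its lowest located minimum at ωB97M-V/def2-TZVP//B3LYP-D3(BJ)/def2-SVP in the gas phase: the acetyl member, 24.0 kcal/mol, and the phenyl member, 24.0 kcal/mol, and the methoxycarbonyl member, 24.1 kcal/mol, and the phenoxy member, 24.3 kcal/mol, about the same. The calculation finds a range of 0.3 kcal/mol between the lowest and the highest value of the barrier in electronic energy above the reactant at its lowest located minimum at ωB97M-V/def2-TZVP//B3LYP-D3(BJ)/def2-SVP in the gas phase in the series.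

What about the reaction energy, from member to member? In rising order of the reaction energy in electronic energy between the separate, relaxed molecules of the two sides at ωB97M-V/def2-TZVP//B3LYP-D3(BJ)/def2-SVP in the gas phase: the phenoxy member, 0.2 kcal/mol, and the phenyl member, 0.7 kcal/mol, about the same; the methoxycarbonyl member, 1.8 kcal/mol, and the acetyl member, 1.9 kcal/mol, about the same.

Now the transition states. By bond order is meant the Wiberg bond order in the IAO basis, by charge the IAO charge, at B3LYP-D3(BJ)/def2-SVP. The transition state is early in all four members. The optimised structures have N9-N2 measuring 1.93 Å at the transition state of the phenoxy member and N9-N2 measuring 1.94 Å at the transition state of the methoxycarbonyl member. Alongside them stand N9-N2 measuring 1.94 Å at the transition state of the phenyl member and N9-N2 measuring 1.94 Å at the transition state of the acetyl member.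

Last quantity for these notes: the charges on the two atoms of the new bond, one member at a time. The calculation places N9 with a charge of -0.19 e at the transition state of the phenoxy member beside N2 with a charge of -0.06 e. The next pair is N9 with a charge of -0.19 e at the transition state of the methoxycarbonyl member and N2 with a charge of -0.05 e. Then come N9 with a charge of -0.19 e at the transition state of the phenyl member and N2 with a charge of -0.06 e. The remaining pair is N9 with a charge of -0.19 e at the transition state of the acetyl member and N2 with a charge of -0.04 e.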